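This case opens at the reactant end of the path, where the two partners stand with their bonds as drawn in the reaction `CCC[C:5]#[N+:2][S-:7].C[C:8](C=O)=[CH2:4]>>CCC[C:5]1=[N:2][S:7][CH2:4][C@@:8]1(C)C=O`. As drawn, from left to right, this step is a 1,3-dipolar cycloaddition of a nitrile sulfide to an alkene.

In one partner a propyl group sits on C5, C5 is triply bonded to N2, and N2 is singly bonded to S7. The drawing puts a formal positive charge on N2 and a formal negative charge on S7. In the other partner C8 is doubly bonded to the methylene end C4, and C8 also carries a methyl group and a formyl group. The product is drawn with a five-membered ring, and its formal charges are gone. That ring runs through C5, N2, S7, C4 and C8 and back to C5. Two new bonds form, C5-C8 and S7-C4. C8-C4 drops to a single bond. C5-N2, drawn triple on the left, is drawn double on the right. In the product C8 has four carbon neighbours: C5, C4, the methyl carbon and the formyl carbon.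

Several things stand open from these drawings alone. How high is the barrier? Where, along the stretch in which the bonds change, does the transition state lie? Do the bond changes run in a single stage or in separate stages? And how does the energy at the product end compare with the energy at the reactant end?

Two gaps deserve attention on the way: the one between C5 and C8 and the one between S7 and C4. Each of these pairs of atoms is bonded in the drawn product. Two conventions apply to all that comes next. Unless something else is named, an energy here is an electronic energy at B3LYP-D3(BJ)/def2-SVP in the gas phase, and a barrier is counted from the complex of the two partners. The bond orders are of Wiberg's kind, in the IAO basis.

Those two gaps are the things to look at on the climb. At 23% of the stretch of the path in which the bonds change the electronic energy at B3LYP-D3(BJ)/def2-SVP in the gas phase is 7.2 kcal/mol above the complex of the two partners, with C5-C8 at 2.60 Å (bond order 0.08), S7-C4 at 2.64 Å (0.22).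

The next place to look is the saddle point. Where does the transition state lie? The transition state lies at 45% of the stretch of the path in which the bonds change. Judged by how far the bond changes have come, the transition state is early. The climb to it comes out as a 10.1 kcal/mol barrier in electronic energy above the complex of the two partners at B3LYP-D3(BJ)/def2-SVP in the gas phase, and right beside it stands an 11.6 kcal/mol barrier in electronic energy above the complex of the two partners at ωB97M-V/def2-TZVP//B3LYP-D3(BJ)/def2-SVP in the gas phase.

How do the bond changes run along the path? Along the path the bonds change in one stage. For each new bond the calculation also places a midpoint of its change: C5-C8 is half changed at 63% of the stretch of the path in which the bonds change, and S7-C4 is half changed at 52% of that stretch.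

The same two gaps are worth reading once more on the other side of the saddle point. At 75% of the stretch of the path in which the bonds change the electronic energy at B3LYP-D3(BJ)/def2-SVP in the gas phase is 1.5 kcal/mol below the complex of the two partners, with C5-C8 at 1.95 Å (bond order 0.63), S7-C4 at 2.16 Å (0.78). The point at 75% of that stretch is not the path's end: its energy stands 24.1 kcal/mol above the minimum at the product end of the path. The calculation gives a reaction energy of -25.6 kcal/mol in electronic energy between the minima at the two ends of the path at B3LYP-D3(BJ)/def2-SVP in the gas phase. B3LYP-D3(BJ)/def2-SVP puts this step's reaction energy too high: on the same geometries ωB97M-V/def2-TZVP gives -36.3 kcal/mol.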